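`[Pd+:4](<-[P:1](C(C)C)(C(C)C)C(C)C)([c:6]1c(c([nH]c1C(=O)OCC)C(=O)c1ccc(cc1)OC)-c1ccc(OC)cc1)<-[OH:2][B-:5]([c:3]1sccc1)(O)O`

The aryl groups first: a pyrrole ring sits on Pd4 through C6, and a thiophene ring sits on B5 through C3. Here is the step: `[Pd+:4](<-[P:1](C(C)C)(C(C)C)C(C)C)([c:6]1c(c([nH]c1C(=O)OCC)C(=O)c1ccc(cc1)OC)-c1ccc(OC)cc1)<-[OH:2][B-:5]([c:3]1sccc1)(O)O>>[Pd:4]([c:6]1c(c([nH]c1C(=O)OCC)C(=O)c1ccc(OC)cc1)-c1ccc(OC)cc1)([c:3]1sccc1)(<-[OH:2][B:5](O)O)<-[P:1](C(C)C)(C(C)C)C(C)C`

What happens here is an aryl transfer from boron to palladium (a transmetalation). The thiophene ring is the traveller, and the pyrrole ring stays on Pd4 throughout, still carrying its ethyl ester, its methoxybenzoyl group and its methoxyphenyl group. The source of both geometries and energies is OrbMol v2, a neural network potential. Now the neighbours. Pd4 carries triisopropylphosphine through P1. O2 links Pd4 to B5, and hydroxyl groups fill the remaining places on boron. As drawn, palladium starts cationic and boron starts as an anionic borate, and both end neutral, with O2 still held on Pd4. The drawing leaves it out, but C3 bridges B5 and Pd4 from the start.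

Some questions stay open. How far does C3 travel between B5 and Pd4, and what arrangement do the groups on palladium take at the top? What happens to the boron centre and its link to O2? What does the move cost in energy?

The potential approximates ωB97M-V in def2-TZVPD. Take the moving carbon first. The bond Pd4-C3 is completed, and C3-B5 is lost. Pd4-C3 goes from 2.35 Å through 2.15 Å at the saddle to 2.05 Å. In the first minimum C3-B5 is 1.66 Å, at the transition state 1.99 Å. Around Pd4, C3 faces P1 and O2 faces C6 at the saddle point.

Now boron. The sum of the three oxygen-boron-oxygen angles at B5 goes from 330° in the first minimum to 343° in the transition structure and to 359° in the second minimum. In the first minimum B5-O2 is 1.54 Å, at the saddle point 1.47 Å, in the second minimum 1.40 Å.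

Then the groups that stay on palladium. At the transition state Pd4-C6 stands at 1.97 Å; it is 1.96 Å in the first minimum and 1.96 Å in the second minimum. Pd4-O2 is 2.14 Å in the first minimum and 2.17 Å at the saddle point. Pd4-P1 goes from 2.27 Å through 2.32 Å in the transition state to 2.38 Å.

On to the energies. The measure is gas-phase electronic energy, from the first minimum. The forward path takes a climb of 7.3 kcal/mol to the saddle point. The path began from one starting conformer. The second minimum faces 9.6 kcal/mol for the reverse step. The step ends 2.3 kcal/mol below its start. This is a single step of the cycle, from a complex taken as formed.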